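`[H]\N=[CH:1]/[N:4]=C\[CH:9]=[N:8]/C`

In the structures as drawn, a methyl group sits on N8, a single hydrogen sits on each of C1 and C9, and next to C1 stands a terminal nitrogen that carries one hydrogen: `[H]\N=[CH:1]/[N:4]=C\[CH:9]=[N:8]/C>>[H]/N=[CH:1]\[N:8](C)[CH:9]1C=[N:4]1`. A class means here the same pattern of bonds that form, break or change their order, between the same elements; its members are steps of two public data sets, computed anew.

What is the reactant? It is an open chain of seven heavy atoms with no ring: the terminal nitrogen, C1, N4, an unlabelled carbon, C9, N8 and the methyl carbon. Three carbon-nitrogen double bonds run along it: one from the terminal nitrogen to C1, one from N4 to the unlabelled carbon, and one from C9 to N8. Single bonds join C1 to N4 and the unlabelled carbon to C9. The unlabelled carbon carries one hydrogen.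

Which bonds change? Two bonds form: C9-N4 and C1-N8. One breaks: C1-N4. C9-N8 drops to a single bond. N4 exchanges C1 as its partner for C9, and C1 takes N8 as its new partner. At the saddle point the reacting atoms C1, N4, C9 and N8 form a ring of four atoms.

What is new in the product? It holds a three-membered ring of C9, N4 and the unlabelled carbon, and the double bond from N4 to the unlabelled carbon remains inside that ring. Outside the ring, C9 bears its hydrogen and N8. N8 bears the methyl group, C9 and C1, all by single bonds. C1 keeps its hydrogen and its double bond to the terminal nitrogen.

Barriers from the minimum at the reactant end of the path, in electronic energy, in the gas phase, on geometries optimised at B3LYP-D3(BJ)/def2-SVP. From M06-2X/def2-TZVP to ωB97M-V/def2-TZVP this step's barrier goes from 94.0 kcal/mol to 93.6 kcal/mol: by -0.4 kcal/mol. The class's own record, 101 steps computed alike: a median move of -0.8 kcal/mol, eight of ten from -1.9 kcal/mol to +0.4 kcal/mol: this step lies inside that span. What to allow for on a next step of this class computed alike: 1.2 kcal/mol around the barrier at M06-2X/def2-TZVP with the class's median added, as in eight of ten or more of these steps. On this step itself 94.0 kcal/mol with the median added gives 93.2 kcal/mol, 0.4 kcal/mol from the 93.6 kcal/mol at ωB97M-V/def2-TZVP: within that allowance; without the median added the miss is 0.4 kcal/mol; this step is itself among the 101 steps counted.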